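`C/[N+:1]([CH2-:7])=[CH:9]/C#N.C1CC1[CH:6]=[CH2:3]>>C[N:1]1[CH2:7][CH2:3][C@@H:6](C2CC2)[C@@H:9]1C#N`

`C/[N+:1]([CH2-:7])=[CH:9]/C#N.CO[CH:6]=[CH2:3]>>CO[C@H:6]1[C@H:9](C#N)[N:1](C)[CH2:7][CH2:3]1`

Taken from left to right as drawn, the one reaction is a 1,3-dipolar cycloaddition of an azomethine ylide to an alkene and so is the other.

Both the cyclopropyl member and the methoxy member have the same azomethine ylide on the left-hand side: N1 carries a methyl group and a formal positive charge, C7 is a methylene end with a formal negative charge, and C9, doubly bonded to N1, bears the cyano group. The second molecule on the left-hand side is in each case a monosubstituted alkene, with C3 as its terminal methylene carbon and C6 as the carbon that bears the substituent. The right-hand side is in each case one molecule, a five-membered ring containing one nitrogen atom. Its ring runs from N1 through C7, C3, C6 and C9 back to N1. Two bonds form, C9-C6 and C7-C3. C6-C3 drops to a single bond, the carbon-nitrogen double bond is gone, and the formal charges on N1 and C7 are gone too. The one changed group stands on C6: a cyclopropyl group, joined through a ring carbon, in the cyclopropyl member, and a methoxy group, joined through its oxygen, in the methoxy member. On both sides of each reaction it sits directly on an atom whose bonds change, and on the right-hand side C6 is next to C9, the ring atom with the cyano group.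

A difference of 1.0 kcal/mol or less is too close to call; above that, the lower reaction energy is the more negative or less positive one; one definition serves both members: right-hand side less left-hand side, taken between the separate, relaxed molecules of the two sides; the reaction energies compared are electronic ones, for the gas phase; at neither level is a structure relaxed again: reactants and products stand as optimised at B3LYP-D3(BJ)/def2-SVP. The cyclopropyl member has a reaction energy of -49.3 kcal/mol at B3LYP/def2-SVP, the methoxy member one of -46.4 kcal/mol; the two differ by 2.9 kcal/mol, with the cyclopropyl member the lower. At B3LYP-D3(BJ)/def2-SVP the cyclopropyl member shows a reaction energy of -57.1 kcal/mol, the methoxy member one of -52.9 kcal/mol: a difference of 4.2 kcal/mol, and the cyclopropyl member lies lower. The methoxy member's reaction energy less the cyclopropyl member's equals the energy of an exchange on paper, in which the methoxy member's reaction runs forwards and the cyclopropyl member's backwards. The shifts from B3LYP/def2-SVP to B3LYP-D3(BJ)/def2-SVP are -7.8 kcal/mol (the cyclopropyl member) and -6.5 kcal/mol (the methoxy member); the difference was +2.9 kcal/mol and becomes +4.2 kcal/mol: a change of 1.3 kcal/mol. Within the class (381 counted pairs from 354 reactions), a pair's difference changes by a median of 0.7 kcal/mol, against 7.8 kcal/mol for a reaction energy alone, both as sizes; in eight pairs out of ten the change is 1.3 kcal/mol or less; 302 pairs can be ranked at B3LYP/def2-SVP, and at B3LYP-D3(BJ)/def2-SVP the ranking is unchanged in 269, reversed in 2 and lost, as too close, in 31; that count includes this pair. For a pair of the class that was not counted, take the difference as it stands at B3LYP/def2-SVP and use that value at B3LYP-D3(BJ)/def2-SVP: eight pairs out of ten stay within 1.3 kcal/mol; of the 302 ranked pairs the ranking survives in 269; one reaction energy alone shifts by 7.8 kcal/mol in the median, at least double the 0.7 kcal/mol of a difference; the 1.3 kcal/mol reflects how the differences scatter, not how accurate either level is. Carried over unchanged, this pair's difference would be off by 1.3 kcal/mol, within the 1.3 kcal/mol allowed; the cyclopropyl member stays the lower member, at B3LYP/def2-SVP and at B3LYP-D3(BJ)/def2-SVP.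

How often such an estimate holds was counted on some computed cases of the class; for further cases it may hold less often.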